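On seeing `CC(=O)[C:9]1=[CH:1][C:8](=O)[C@@H:4]1[Si](C)(C)C>>CC(=O)/[C:9]([CH:1]=[C:8]=O)=[CH:4]/[Si](C)(C)C` the forecaster thought that this ring should open more easily than a bare cyclobutenone. The step drawn here, read from left to right, is an electrocyclic ring opening of a cyclobutenone to a vinylketene.

A sceptic asks for the plain facts of the drawing before any argument. What sits where? The reactant holds a four-membered ring. C9 bears the acetyl group and is doubly bonded to C1. C1 is joined to the carbonyl carbon C8, and C8 is joined to C4. C4 bears a hydrogen and the trimethylsilyl group, and it is joined back to C9. Which bonds have to change? C8-C4 breaks. C8-C1 rises to a double bond, which gives the ketene at C8. C9-C4 rises to a double bond, and C1-C9 drops to a single bond. The drawing says nothing about the cost of all this. An estimate from the structures alone has to answer three questions: how high the climb is, how long the breaking bond is at the saddle point, and where that saddle point stands between the two ends.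

What could ease the climb? The forecaster reasoned that the acetyl group on C9 should extend the conjugation of the opening system and should stabilise the transition state. It judged that the silyl group on C4 would act as a strong sigma donor with a polarizable carbon-silicon bond, and it reasoned that this bond should ease the cleavage. The forecaster concluded that the barrier should lie below that of the bare ring. What should the saddle point look like? The forecaster expected the opening to release energy, and it argued that such a step should have a transition state that was not late. The forecaster pictured C8-C4 stretched past a normal single bond, with overlap still retained between its two ends. It expected a geometry central between the closed ring and the open chain.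

Each of these claims needs a number, and any height needs a frame: the level is ωB97M-V/def2-TZVP//B3LYP-D3(BJ)/def2-SVP in the gas phase and the energies are given in electronic energy with zero-point energy, unless something else is named; a barrier is counted from the reactant at its lowest located minimum. How high, then, is the climb? The barrier in electronic energy with zero-point energy above the reactant at its lowest located minimum in the gas phase, always with the saddle point and the minima on both sides as optimised at B3LYP-D3(BJ)/def2-SVP, comes to 21.9 kcal/mol at B3LYP-D3(BJ)/def2-SVP, 19.5 kcal/mol at B3LYP-D3(BJ)/def2-TZVP, 23.9 kcal/mol at M06-2X/6-311+G(d,p), 24.6 kcal/mol at PBE0-D3(BJ)/def2-SVP and 23.9 kcal/mol at ωB97M-V/def2-TZVP. The blind forecast of 24.0 kcal/mol for the barrier in electronic energy with zero-point energy above the reactant at its lowest located minimum at ωB97M-V/def2-TZVP//B3LYP-D3(BJ)/def2-SVP in the gas phase came out 0.1 kcal/mol too high, which counts as a hit.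

Does a surrounding medium alter that climb? For the first medium, going from the gas phase to the SMD (solvation model based on density) continuum model of acetonitrile at B3LYP-D3(BJ)/def2-SVP, in electronic energy, moves the barrier, counted from the reactant at its lowest located minimum, by 0.8 kcal/mol, which counts as about the same. The second continuum treatment of that medium says that going from the gas phase to a conductor-like polarizable continuum model of acetonitrile at B3LYP-D3(BJ)/def2-SVP, in electronic energy, moves the barrier, counted from the reactant at its lowest located minimum, by 0.7 kcal/mol, which counts as about the same. For the other medium, going from the gas phase to the SMD (solvation model based on density) continuum model of toluene at B3LYP-D3(BJ)/def2-SVP, in electronic energy, moves the barrier, counted from the reactant at its lowest located minimum, by 0.6 kcal/mol, which counts as about the same. Its second treatment adds that going from the gas phase to a conductor-like polarizable continuum model of toluene at B3LYP-D3(BJ)/def2-SVP, in electronic energy, moves the barrier, counted from the reactant at its lowest located minimum, by 0.4 kcal/mol, which counts as about the same.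

What separates the two ends of the step in energy? Between the ring and the open chain the calculation places a -1.4 kcal/mol reaction energy in electronic energy with zero-point energy between the separate, relaxed molecules of the two sides at ωB97M-V/def2-TZVP//B3LYP-D3(BJ)/def2-SVP in the gas phase.

Now the one bond that has to go. The optimised structures give C8-C4 at 1.56 Å at the reactant end of the path and C8-C4 at 2.12 Å at the transition state. The forecast of 2.12 Å for C8-C4 came out exactly right, which counts as a hit.

The remaining questions concern charge and bond order, and charges are IAO charges and bond orders are Wiberg bond orders in the IAO basis, at B3LYP-D3(BJ)/def2-SVP. Does charge gather on either end of the breaking bond? The carbonyl carbon shows a charge of 0.39 e on C8 at the reactant end of the path and a charge of 0.40 e on C8 at the transition state. At the other end stand a charge of -0.44 e on C4 at the reactant end of the path and a charge of -0.48 e on C4 at the transition state.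

And the bonds themselves? The breaking bond appears as C8-C4 with a bond order of 0.43. Around it the calculation shows C8-C1 with a bond order of 1.32, C9-C4 with a bond order of 1.32 and C1-C9 with a bond order of 1.38. Does the change come in one piece or in parts? Along the path the bonds change in one stage. C8-C4 has made 57% of its change in bond order at the transition state. Where, then, does the saddle point stand between the two ends? The blind forecast that the transition state would be central holds: this is a central transition state.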